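`O[c:2]1[nH][n:7][cH:9][cH:8]1`

One bond has to be made: C2-N7 forms. As drawn, no bond of the ring is broken. The starting molecule `O[c:2]1[nH][n:7][cH:9][cH:8]1` is a five-membered ring in which C2 carries the hydroxyl group, and C2 and N7 are both joined to the nitrogen that bears a hydrogen.

What does the new bond do to the skeleton? C2 and N7 sit across that nitrogen, so joining them closes a three-membered ring of C2, that nitrogen and N7. The same link closes a four-membered ring of C2, N7, C9 and C8. The product `O[C:2]12N[N:7]1[CH:9]=[CH:8]2` is thus bicyclic.

What becomes of the other ring bonds? C2-C8 drops to a single bond. C9-C8 rises to a double bond. C9-N7 drops to a single bond. In the product, C2 has four single bonds: to the oxygen, to two nitrogens and to C8.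

How high is the saddle point between these two minima, and what separates the minima themselves? A convention for the energies is needed here: the level is B3LYP-D3(BJ)/def2-SVP in the gas phase and the energies are given in electronic energy, unless something else is named; a barrier is counted from the minimum at the reactant end of the path. At the level of the geometries, the optimised structures yield a barrier of 97.0 kcal/mol in electronic energy above the minimum at the reactant end of the path at B3LYP-D3(BJ)/def2-SVP in the gas phase. The ring closure comes with an 84.5 kcal/mol reaction energy in electronic energy between the minima at the two ends of the path at B3LYP-D3(BJ)/def2-SVP in the gas phase.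

What do single points on the same set of geometries say? With the next level, the step has a barrier of 93.4 kcal/mol in electronic energy above the minimum at the reactant end of the path at M06-2X/def2-TZVP//B3LYP-D3(BJ)/def2-SVP in the gas phase. Set against the geometry's own level, in electronic energy in the gas phase, the change from B3LYP-D3(BJ)/def2-SVP to M06-2X/def2-TZVP//B3LYP-D3(BJ)/def2-SVP lowers the barrier, counted from the minimum at the reactant end of the path, by 3.6 kcal/mol. The two end points are separated by a 77.9 kcal/mol reaction energy in electronic energy between the minima at the two ends of the path at M06-2X/def2-TZVP//B3LYP-D3(BJ)/def2-SVP in the gas phase.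

And the third level? Here the computed result is a barrier of 91.6 kcal/mol in electronic energy above the minimum at the reactant end of the path at ωB97M-V/def2-TZVP//B3LYP-D3(BJ)/def2-SVP in the gas phase. Between the minima stands a 77.2 kcal/mol reaction energy in electronic energy between the minima at the two ends of the path at ωB97M-V/def2-TZVP//B3LYP-D3(BJ)/def2-SVP in the gas phase. As for the shift, in electronic energy in the gas phase, the change from B3LYP-D3(BJ)/def2-SVP to ωB97M-V/def2-TZVP//B3LYP-D3(BJ)/def2-SVP lowers the barrier, counted from the minimum at the reactant end of the path, by 5.4 kcal/mol.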